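The forecaster saw the structures, the bonds that change, the level of theory and the medium, and it saw no number of the calculation. The step runs `CC(=O)c1ccc([CH2:5]/[CH:2]=[CH:1]\[CH:6]=[CH2:8])cc1>>CC(=O)c1ccc(/[CH:5]=[CH:2]\[CH:1]=[CH:6]/[CH3:8])cc1`. As drawn, from left to right, this step is a [1,5]-sigmatropic hydrogen shift. As drawn, C5 carries H5, an aryl ring and C2, and the ring bears an acetyl group para to C5. C2-C1 and C6-C8 are the double bonds of the diene, and C8 is its methylene end. H5-C5 breaks and H5-C8 forms. C5-C2 and C1-C6 each rise to a double bond, while C2-C1 and C6-C8 each drop to a single bond.

The forecaster reasoned that the saturated C5 would insulate the ring from the diene in the reactant, and it reasoned that the product would join ring and diene in direct conjugation. The acetyl group should extend that conjugation, and the product should be the more stable isomer. The forecaster argued that the benzylic position should weaken the bond to H5 and should ease the delocalized transition state. Both effects should pull the barrier down, but the hydrogen would still have to bridge two carbons. The forecaster expected the migrating hydrogen to stand close to midway between C5 and C8. Because the step should release free energy, the bond to C5 was expected to be slightly the shorter of the two partial bonds. The transition state should be central.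

The calculation begins with the carbon that gives up the hydrogen. The path opens with H5-C5 at 1.10 Å at the reactant end of the path. The optimised saddle point has H5-C5 at 1.45 Å at the transition state. The forecast of 1.38 Å for H5-C5 proved 0.07 Å too short, which counts as a hit. On the receiving side, the saddle point has H5-C8 at 1.44 Å. The forecast of 1.46 Å for H5-C8 proved 0.02 Å too long, which counts as a hit. The path closes with H5-C8 at 1.10 Å at the product end of the path.

Bonding needs a definition of its own: bond orders are Wiberg bond orders in the IAO basis and charges are IAO charges, at B3LYP-D3(BJ)/def2-SVP. For the hydrogen in transit, the saddle point has H5-C5 with a bond order of 0.44 at the transition state and H5-C8 with a bond order of 0.46. Along the carbon chain, the same structure has C5-C2 with a bond order of 1.30 and C2-C1 with a bond order of 1.52. The far part of the chain has C1-C6 with a bond order of 1.39 and C6-C8 with a bond order of 1.42. Counted between the ends of the path, H5-C5 has made 52% of its change in bond order, and H5-C8 has made 47% of its change in bond order. The two forming and breaking bonds have made 50% of their change in bond order on average. The blind forecast that the transition state would be central holds: this is a central transition state. At the transition state, H5-C5 and H5-C8 are about equally far along, and along the path H5-C5 and H5-C8 change together. The path has a single stage.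

The reacting atoms also carry charges. The reactant end of the path has a charge of -0.25 e on C5 at the reactant end of the path, a charge of 0.15 e on H5 and a charge of -0.28 e on C8. The transition state has a charge of -0.21 e on C5 at the transition state, a charge of 0.14 e on H5 and a charge of -0.34 e on C8.

Energies remain. The setting, unless another is named: free energy (harmonic, 1 atm), ωB97M-V/def2-TZVP//B3LYP-D3(BJ)/def2-SVP, the gas phase, with a barrier measured from the reactant at its lowest located minimum. The two ends of the step are separated by a reaction energy of -1.6 kcal/mol at ωB97M-V/def2-TZVP//B3LYP-D3(BJ)/def2-SVP in the gas phase, in free energy (harmonic, 1 atm), between the reactant and the product, each at its lowest located minimum. The step then requires a 36.9 kcal/mol barrier at ωB97M-V/def2-TZVP//B3LYP-D3(BJ)/def2-SVP in the gas phase, in free energy (harmonic, 1 atm), above the reactant at its lowest located minimum. The blind forecast of 31.0 kcal/mol for the barrier in free energy (harmonic, 1 atm) above the reactant at its lowest located minimum at ωB97M-V/def2-TZVP//B3LYP-D3(BJ)/def2-SVP in the gas phase proved 5.9 kcal/mol too low.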